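We begin at the reactant end of the path, with the ring closed and the bonds as drawn on the left of the arrow: `C[Si](C)(C)C[C:5]1=[CH:1][C:4](=O)[C@H:3]1C>>C[Si](C)(C)C/[C:5](=[CH:3]\C)[CH:1]=[C:4]=O`. Let us read the left side slowly. It holds a four-membered ring. The atoms of that ring are C5, C1, C4 and C3. C5 and C1 share the double bond of the ring, and C1 carries one hydrogen. C4 is the carbonyl carbon. C3 is the stereocentre, with a methyl group and a hydrogen on it, and C5 holds the trimethylsilylmethyl group outside the ring.

Now the right side. The ring is gone, and an open chain runs from the methyl group through C3, C5 and C1 to C4 and its oxygen. C5 still carries the trimethylsilylmethyl group. C4 is now the central carbon of a ketene, with double bonds to C1 and to oxygen.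

The step drawn here, read from left to right, is an electrocyclic ring opening of a cyclobutenone to a vinylketene.

One bond is drawn as breaking: C4-C3. In the drawing, C1-C5 drops to a single bond, C5-C3 rises to a double bond, and C4-C1 rises to a double bond.

Let us fix our terms for the walk along the path. For all that comes, unless something else is named, an energy here is an electronic energy at B3LYP-D3(BJ)/def2-SVP in the gas phase, and a barrier is counted from the minimum at the reactant end of the path. Likewise, the bond orders are of Wiberg's kind, in the IAO basis. The path runs in one stage.

What do we see at C4-C3 partway up? Along the path, 27% of the way along the stretch of the path in which the bonds change the electronic energy at B3LYP-D3(BJ)/def2-SVP in the gas phase lies 18.4 kcal/mol above the minimum at the reactant end of the path; C4-C3 measures 1.84 Å (bond order 0.73).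

Where does the transition state lie? The transition state is reached at 52% of the stretch of the path in which the bonds change, and judged by how far the bond change has come at the transition state, 54% (under 40% early, over 60% late), the transition state is central; the per cent of the stretch says where it lies on the way, which is another measure.

What does C4-C3 look like at that saddle point? In the calculation, 52% of the way along the stretch of the path in which the bonds change the electronic energy at B3LYP-D3(BJ)/def2-SVP in the gas phase lies 24.5 kcal/mol above the minimum at the reactant end of the path; C4-C3 measures 2.08 Å (bond order 0.44).

How high is the barrier? The calculation arrives at a 24.5 kcal/mol barrier above the minimum at the reactant end of the path, in electronic energy at B3LYP-D3(BJ)/def2-SVP in the gas phase. Beside it stands a 27.4 kcal/mol barrier above the minimum at the reactant end of the path, in electronic energy at ωB97M-V/def2-TZVP//B3LYP-D3(BJ)/def2-SVP in the gas phase.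

What remains of C4-C3 on the far side of the transition state? Here, 74% of the way along the stretch of the path in which the bonds change the electronic energy at B3LYP-D3(BJ)/def2-SVP in the gas phase lies 19.7 kcal/mol above the minimum at the reactant end of the path; C4-C3 measures 2.29 Å (bond order 0.20). The point at 74% of that stretch is not the path's end: its energy stands 18.8 kcal/mol above the minimum at the product end of the path. The calculation finds a reaction energy between the minima at the two ends of the path, in electronic energy at B3LYP-D3(BJ)/def2-SVP in the gas phase that comes to 0.9 kcal/mol.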